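`O[CH:8]=[O:5].O[C:6]#[CH:2]`

Let us start with the bonds. C8-C2 forms and O5-C6 forms; those are the two new bonds. C8-O5 drops to a single bond, and C6-C2 drops to a double bond. We write the whole thing as `O[CH:8]=[O:5].O[C:6]#[CH:2]>>O[C:6]1=[CH:2][CH:8](O)[O:5]1`. One partner is `[O:5]=[CH:8]O`, which brings the carbonyl carbon C8 and the carbonyl oxygen O5. The other partner is `[CH:2]#[C:6]O`, which brings the hydroxyl-bearing alkyne carbon C6 and the terminal carbon C2. The product `O[C:6]1=[CH:2][CH:8](O)[O:5]1` is drawn as a ring of one oxygen and three carbons, with a hydroxyl group on C6 and a hydroxyl group on C8.

At the saddle point the reacting atoms C8, C2, C6 and O5 form a ring of four atoms. The saddle point and the minima on both sides of it are optimised at B3LYP-D3(BJ)/def2-SVP; every other level we look at is a single point on those structures.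

Now the questions we want on the board. How high is the barrier for closing this ring? And how does that number differ when we go to each of the other levels?

We fix our convention before any energy appears: unless something else is named, an energy here is an electronic energy at B3LYP-D3(BJ)/def2-SVP in the gas phase, and a barrier is counted from the separated molecules.

We take the shifts before the barriers themselves, beginning with the same functional and basis set as named without the dispersion term. The calculation finds that, in electronic energy in the gas phase, the change from B3LYP-D3(BJ)/def2-SVP to B3LYP/def2-SVP//B3LYP-D3(BJ)/def2-SVP raises the barrier, counted from the separated molecules, by 3.3 kcal/mol. Next comes the other single point, where, in electronic energy in the gas phase, the change from B3LYP-D3(BJ)/def2-SVP to ωB97M-V/def2-TZVP//B3LYP-D3(BJ)/def2-SVP raises the barrier, counted from the separated molecules, by 2.1 kcal/mol.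

And now the barriers, in the same order of levels: with the saddle point and the minima on both sides kept as optimised at B3LYP-D3(BJ)/def2-SVP, the barrier in electronic energy above the separated molecules in the gas phase comes to 42.2 kcal/mol at B3LYP-D3(BJ)/def2-SVP, 45.5 kcal/mol at B3LYP/def2-SVP and 44.3 kcal/mol at ωB97M-V/def2-TZVP.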